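In `[H]/N=[CH:5]\C.N/[CH:8]=[N:7]\O>>[H]/N=[C:5](\C)[C@H:8](N)[NH:7]O` the bonds to be made are C5-C8 and H5-N7, and the bond to be broken is C5-H5. In this step a carbon-carbon bond forms, a hydrogen-nitrogen bond forms, a carbon-hydrogen bond breaks and a carbon-nitrogen double bond becomes a single bond; the steps of its class, steps that start from two molecules, taken from a public data set and computed anew, all share this pattern of bonds between the same elements. For the class it counts which bonds change and which of them share an atom, nothing else in the molecules; no member has more than 10 non-hydrogen atoms.

What are the two molecules? The first is the imine `[H]/N=[CH:5]\C`: C5 carries a methyl group and H5 and is double-bonded to a nitrogen that bears its own hydrogen. The second is `N/[CH:8]=[N:7]\O`: C8 carries an amino group and a hydrogen and is double-bonded to N7, and N7 carries a hydroxyl group.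

What happens to C5-H5? It adds across the double bond of the second molecule: C5 forms a bond to C8, H5 forms a bond to N7, and C8-N7 drops to a single bond. At the saddle point C5, C8, N7 and H5 form a ring of four atoms.

What is new in the product? The two molecules have become one, `[H]/N=[C:5](\C)[C@H:8](N)[NH:7]O`, joined through the new carbon-carbon bond C5-C8. C5 now bears the methyl group, its double bond to nitrogen and C8. C8 bears the amino group, a hydrogen, C5 and N7, and is drawn as a stereocentre. N7 bears the hydroxyl group, the former H5 and C8, each by a single bond.

B3LYP-D3(BJ)/def2-SVP for energies, geometries and harmonic frequencies alike, ideal gases at 298.15 K and 1 atm each; in this class two molecules meet at the saddle point, and barriers count from the separated molecules. From electronic to Gibbs free energy a barrier adds three changes: zero-point energy, thermal enthalpy, and entropy times minus the temperature. +10.9 kcal/mol: that is the correction of this step, whose barrier is 61.1 kcal/mol in electronic energy and 72.0 kcal/mol in free energy. Two molecules become one unit at the saddle point, so free motion turns into vibration: the entropy term alone comes to +11.8 kcal/mol. In the 75 steps counted for this class the median correction is +9.0 kcal/mol, four in five from +7.4 kcal/mol to +11.2 kcal/mol; this step's correction lies inside that range. On a further step of the class add 9.0 kcal/mol to the electronic barrier and keep a margin of 2.2 kcal/mol: that held in at least four of five counted steps. Checked on this step itself: 70.1 kcal/mol from the rule, 72.0 kcal/mol from the calculation, a distance of 1.9 kcal/mol, inside the margin.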